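`COC(=O)[C@H:5]1[CH2:8][C:9](=O)[O:3]1`

Two bonds have to break in this step: C8-C9 and C5-O3. C8-C5 rises to a double bond, and O3-C9 rises to a double bond. As drawn, the starting material `COC(=O)[C@H:5]1[CH2:8][C:9](=O)[O:3]1` is a four-membered ring of C5, C8, C9 and O3, with the methyl ester group on C5. Cutting the ring at those two bonds gives two molecules: the unsaturated ester `[CH2:8]=[CH:5]C(=O)OC`, which keeps its ester group on C5, and carbon dioxide `O=C=O`.

Anyone planning around a barrier needs to know which level produced it. Here the structures come from one optimisation: the saddle point and the minima on both sides were optimised at B3LYP-D3(BJ)/def2-SVP in the gas phase. Every other level used here is a single-point energy on those same structures. How high is the barrier at the level that found the structures? What does each single point give for it? What becomes of the reaction energy, and how far does each number stand from the first one?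

Energies are given in electronic energy at B3LYP-D3(BJ)/def2-SVP in the gas phase, unless something else is named, and a barrier is counted from the reactant at its lowest located minimum. For the step from the ring to the saddle point, the calculation gives a 39.0 kcal/mol barrier in electronic energy above the reactant at its lowest located minimum at B3LYP-D3(BJ)/def2-SVP in the gas phase. Now leave the structures alone and swap only the way the energy is evaluated. The first single point brings a 39.3 kcal/mol barrier in electronic energy above the reactant at its lowest located minimum at B3LYP/6-31G(d)//B3LYP-D3(BJ)/def2-SVP in the gas phase. The second brings a 44.3 kcal/mol barrier in electronic energy above the reactant at its lowest located minimum at PBE0-D3(BJ)/def2-SVP//B3LYP-D3(BJ)/def2-SVP in the gas phase. The third brings a 42.3 kcal/mol barrier in electronic energy above the reactant at its lowest located minimum at PBE0-D3(BJ)/def2-TZVP//B3LYP-D3(BJ)/def2-SVP in the gas phase. The fourth brings a 43.9 kcal/mol barrier in electronic energy above the reactant at its lowest located minimum at ωB97X-D/6-311+G(d,p)//B3LYP-D3(BJ)/def2-SVP in the gas phase.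

Now the balance between the ring on one side and the ester and carbon dioxide on the other. The structures that gave the barrier yield a -13.9 kcal/mol reaction energy in electronic energy between the separate, relaxed molecules of the two sides at B3LYP-D3(BJ)/def2-SVP in the gas phase. The single points, in the same order, start with a -15.3 kcal/mol reaction energy in electronic energy between the separate, relaxed molecules of the two sides at B3LYP/6-31G(d)//B3LYP-D3(BJ)/def2-SVP in the gas phase. Then comes a -6.9 kcal/mol reaction energy in electronic energy between the separate, relaxed molecules of the two sides at PBE0-D3(BJ)/def2-SVP//B3LYP-D3(BJ)/def2-SVP in the gas phase. After it stand a -10.5 kcal/mol reaction energy in electronic energy between the separate, relaxed molecules of the two sides at PBE0-D3(BJ)/def2-TZVP//B3LYP-D3(BJ)/def2-SVP in the gas phase and a -14.2 kcal/mol reaction energy in electronic energy between the separate, relaxed molecules of the two sides at ωB97X-D/6-311+G(d,p)//B3LYP-D3(BJ)/def2-SVP in the gas phase.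

What separates each single point from the level of the structures, barrier by barrier? Take them in the same order once again. For the first, going from B3LYP-D3(BJ)/def2-SVP to B3LYP/6-31G(d)//B3LYP-D3(BJ)/def2-SVP, in electronic energy in the gas phase, moves the barrier, counted from the reactant at its lowest located minimum, by 0.3 kcal/mol, which counts as about the same. For the second, going from B3LYP-D3(BJ)/def2-SVP to PBE0-D3(BJ)/def2-SVP//B3LYP-D3(BJ)/def2-SVP, in electronic energy in the gas phase, raises the barrier, counted from the reactant at its lowest located minimum, by 5.3 kcal/mol. For the third, going from B3LYP-D3(BJ)/def2-SVP to PBE0-D3(BJ)/def2-TZVP//B3LYP-D3(BJ)/def2-SVP, in electronic energy in the gas phase, raises the barrier, counted from the reactant at its lowest located minimum, by 3.3 kcal/mol. And for the fourth, going from B3LYP-D3(BJ)/def2-SVP to ωB97X-D/6-311+G(d,p)//B3LYP-D3(BJ)/def2-SVP, in electronic energy in the gas phase, raises the barrier, counted from the reactant at its lowest located minimum, by 4.9 kcal/mol.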